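Bond changes open this case, in which a chloromethyl ketone carried on a thymine nucleoside meets an iridium hydride complex: `Cc1cn([C@H]2C[C@@H]([OH:7])[C@H](CC[C:1](CCl)=[O:6])O2)c(=O)[nH]c1=O.[IrH+:8]<-1<-2<-3<-45(<-[c]6(C)[c]1([c-]2([c]4(C)[c]63C)C)C)<-[NH2:3]CC[N:5]5S(c1ccc(C)cc1)(=O)=O>>Cc1cn([C@H]2C[C@@H]([OH:7])[C@H](CC[C@H:1](CCl)[OH:6])O2)c(=O)[nH]c1=O.[Ir+:8]1<-2<-3<-4<-5([N:5](S(c6ccc(cc6)C)(=O)=O)CC[NH:3]1)<-[c]1([c]2([c]3([c-]5([c]41C)C)C)C)C`. By the drawing, C1-H8 and O6-H3a form while Ir8-H8 and N3-H3a break. The step is a transfer of two hydrogens, one from iridium and one from nitrogen, to a carbonyl group. An arrow shows a ligand atom that lends electrons to the metal, and neighbouring carbons with arrows are held side-on as one unit. The origin of the energies and structures is the neural network potential OrbMol v2. In the starting complex Ir8 carries pentamethylcyclopentadienyl and a tosylated ethylenediamine. H8 sits on Ir8, and H3a and H3b sit on N3. The charges drawn on the metal and on its ring cancel, and the complex is neutral. The two drawn molecules form one complex at the start and at the end.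

The forecaster had the drawing, the kind of step, the method and a note on the starting form, but no number. The forecaster took the methylated ring as a strong donor and the sulfonamide nitrogen N5 as a weak one, which together left iridium rich enough to make H8 hydridic, while the sulfonyl group made H3a on N3 fairly acidic. It pictured one concerted but uneven step through a ring closed by both hydrogens, with hydride transfer to C1 running ahead of proton transfer to O6. The chloromethyl group beside C1 seemed to sharpen the carbonyl as an acceptor, with no conjugation to lose, and that pointed to an early, low saddle point. The free hydroxyl O7 and the nucleobase were judged remote, offering weak contacts at most in the starting complex, with only the hydrogen bond from N3-H3a to O6 stabilising the growing charge separation. The forecaster judged the trade of the carbon-oxygen pi bond and the iridium-hydride bond for new carbon-hydrogen and oxygen-hydrogen bonds, with pi donation from N3 in the amido product and hydrogen bonding from the new alcohol, to be mildly downhill. It took H8 to remain far from C1 at the transition state and its bond to Ir8 to be only a little stretched.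

Geometry comes first, from the hydride on Ir8. Ir8-H8 is 1.59 Å at the start and 1.95 Å in the transition state. The guess of 1.72 Å for Ir8-H8 in the transition state was 0.23 Å too short. At the saddle point C1-H8 is 1.21 Å, at the end 1.10 Å. On C1-H8 in the transition state the forecaster said 1.57 Å, which is 0.36 Å too long. At the transition state the hydride lies nearer to carbon than to the metal but still bridges both, and the proton is on the move. For the proton, N3-H3a passes from 1.02 Å at the start to 1.20 Å at the saddle point, and O6-H3a is 0.98 Å at the end. The saddle-point length of O6-H3a is left out, as the method fixes it less well. The angle N3-H3a-O6 is 163° at the transition state, and at the saddle point the angle Ir8-H8-C1 comes to 145°. O6-C1 is 1.21 Å at the start, 1.34 Å at the transition state and 1.42 Å at the end. Around the metal, at the transition state Ir8-N3 stands at 2.10 Å; it is 2.16 Å at the start and 1.91 Å at the end, while at the start Ir8-N5 is 2.11 Å, at the saddle point 2.08 Å, at the end 2.08 Å. The sugar hydroxyl O7 and H3b on N3 form the remaining pair to follow. At the start H3b···O7 is 4.9 Å, at the saddle point 4.1 Å, at the end 2.2 Å.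

OrbMol v2 imitates ωB97M-V/def2-TZVPD; a small network trained at that level on similar steps corrected the electronic energies. Zero-point energy is missing from the electronic energies, while a hydrogen moves in this step. The measure is gas-phase electronic energy, from the starting form. The step takes a climb of 22.0 kcal/mol to the saddle point. The start is one located arrangement of the partners, in one conformer, which need not be the lowest. The guess of 8.0 kcal/mol for the barrier proved 14.0 kcal/mol too low. The second minimum sits 4.4 kcal/mol below the first, which leaves 26.4 kcal/mol for the reverse step. On the end minus the start the forecaster gave -4.0 kcal/mol, which is 0.4 kcal/mol too high.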